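`C[S@@:2](=O)[O:3][CH2:7][C:9]#[C:8]c1ccncc1`

Two bonds carry this step, C8-S2 and C7-O3, so write it out and keep your eye on them: `C[S@@:2](=O)[O:3][CH2:7][C:9]#[C:8]c1ccncc1>>C[S@@:2](=O)(=[O:3])[C:8](c1ccncc1)=[C:9]=[CH2:7]`. Now read the labels. On the left, S2 carries a methyl group, an oxo oxygen and O3, and O3 is tied to the methylene carbon C7. C7 is joined to C9, C9 is triply bonded to C8, and C8 bears the pyridine ring. On the right, S2 is bonded to C8 and C7 no longer holds O3. So C8-S2 forms and C7-O3 breaks. What about the bonds in between? O3-S2 is drawn single on the left and double on the right, C9-C7 gains double-bond character, and C8-C9 goes from triple to double as drawn. At the transition state the reacting atoms form a ring of five atoms.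

The step drawn here, read from left to right, is a [2,3] rearrangement of a propargyl sulfinate to an allenyl sulfone.

Two questions are open now. How high is the saddle point between these two structures? And when somebody quotes you "the barrier", which number do they mean? Let us fix the ground: what follows is electronic energy at ωB97M-V/def2-TZVP on geometries from B3LYP-D3(BJ)/def2-SVP in the gas phase wherever nothing else is named, with each barrier counted from the reactant at its lowest located minimum.

Start with the bare number: the saddle point stands at a barrier of 27.3 kcal/mol in electronic energy above the reactant at its lowest located minimum at ωB97M-V/def2-TZVP//B3LYP-D3(BJ)/def2-SVP in the gas phase. What happens once you include zero-point energy? You arrive at a barrier of 26.8 kcal/mol in electronic energy with zero-point energy above the reactant at its lowest located minimum at ωB97M-V/def2-TZVP//B3LYP-D3(BJ)/def2-SVP in the gas phase. Going from electronic energy to electronic energy with zero-point energy at B3LYP-D3(BJ)/def2-SVP in the gas phase moves the barrier, counted from the reactant at its lowest located minimum, by 0.5 kcal/mol, which counts as about the same.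

Enthalpy is the next kind of energy. Here the calculation has a barrier of 26.1 kcal/mol in enthalpy above the reactant at its lowest located minimum at ωB97M-V/def2-TZVP//B3LYP-D3(BJ)/def2-SVP in the gas phase. Going from electronic energy to enthalpy at B3LYP-D3(BJ)/def2-SVP in the gas phase lowers the barrier, counted from the reactant at its lowest located minimum, by 1.2 kcal/mol.

Now for free energy. The free energy of activation is the difference in Gibbs free energy between the transition state and the reactant, the quantity from which a rate constant is worked out. With the harmonic treatment the step has a barrier of 29.8 kcal/mol in free energy (harmonic, 1 atm) above the reactant at its lowest located minimum at ωB97M-V/def2-TZVP//B3LYP-D3(BJ)/def2-SVP in the gas phase. Going from electronic energy to free energy (harmonic, 1 atm) at B3LYP-D3(BJ)/def2-SVP in the gas phase raises the barrier, counted from the reactant at its lowest located minimum, by 2.5 kcal/mol.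

How do the low modes enter? Treated after Grimme, they give a barrier of 28.3 kcal/mol in free energy (low modes after Grimme, 1 atm) above the reactant at its lowest located minimum at ωB97M-V/def2-TZVP//B3LYP-D3(BJ)/def2-SVP in the gas phase. Going from electronic energy to free energy (low modes after Grimme, 1 atm) at B3LYP-D3(BJ)/def2-SVP in the gas phase moves the barrier, counted from the reactant at its lowest located minimum, by 1.0 kcal/mol, which counts as about the same.

Last comes the standard state. At the other standard state the harmonic treatment yields a barrier of 29.8 kcal/mol in free energy (harmonic, 1 M) above the reactant at its lowest located minimum at ωB97M-V/def2-TZVP//B3LYP-D3(BJ)/def2-SVP in the gas phase. The low modes after Grimme yield a barrier of 28.3 kcal/mol in free energy (low modes after Grimme, 1 M) above the reactant at its lowest located minimum at ωB97M-V/def2-TZVP//B3LYP-D3(BJ)/def2-SVP in the gas phase.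

Where does the step lead? The step ends with a reaction energy of 0.7 kcal/mol in electronic energy between the minima at the two ends of the path at B3LYP-D3(BJ)/def2-SVP in the gas phase. It also shows a reaction energy of -11.5 kcal/mol in electronic energy between the minima at the two ends of the path at ωB97M-V/def2-TZVP//B3LYP-D3(BJ)/def2-SVP in the gas phase.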